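`CC(C)/[CH:9]=[S+:5]/[O-:4].c1ccc([C:3]#[CH:8])nc1`

The ring in which the bonds change has five atoms: C9, S5 and O4 from one molecule, C3 and C8 from the other. The three-atom unit belongs to `CC(C)/[CH:9]=[S+:5]/[O-:4]`. In this molecule C9 carries one hydrogen and an isopropyl group and is doubly bonded to S5. S5 bears a positive formal charge and is singly bonded to O4, which bears a negative formal charge. As drawn, the isopropyl group stands trans to O4 across the carbon-sulfur double bond. The other molecule, `c1ccc([C:3]#[CH:8])nc1`, is a pyridine with an ethynyl group on the ring carbon next to the ring nitrogen. C3 is the substituted alkyne carbon, bonded directly to the pyridine ring, and C8 is the terminal alkyne carbon, which carries one hydrogen. The pyridine nitrogen stands outside the ring of five reacting atoms.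

The whole step is written `CC(C)/[CH:9]=[S+:5]/[O-:4].c1ccc([C:3]#[CH:8])nc1>>CC(C)[C@H:9]1[S:5][O:4][C:3](c2ccccn2)=[CH:8]1`. Two new bonds form in it. C9-C8 forms between the hydrogen-bearing carbon of the three-atom unit and the terminal alkyne carbon, and O4-C3 forms between the oxygen and the pyridine-bearing alkyne carbon. In the same step C9-S5 drops to a single bond and C8-C3 drops to a double bond. The product, `CC(C)[C@@H:9]1[CH:8]=[C:3](c2ccccn2)[O:4][S:5]1`, is a neutral five-membered ring with no formal charges as drawn. Going round it, S5 is bonded to O4, O4 to C3, C3 to C8 and C8 to C9, and C9 closes the ring back to S5. The isopropyl group remains on C9, which keeps its hydrogen and is drawn with a defined configuration. The pyridine ring remains on C3, now a ring carbon bearing O4, and C8 keeps its hydrogen.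

44 reactions that we have computed ourselves make up a card of this reaction's class: each, as drawn, a 1,3-dipolar cycloaddition of a sulfine (a thiocarbonyl oxide) to an alkyne, each with a path that joins its two ends; all of them are computed here along the path that bonds the substituted carbon of the alkyne to the oxygen end of the dipole, and vary in the group trans to the oxygen on the thiocarbonyl S-oxide's hydrogen-bearing carbon and in the group on the triple bond; the same holds of this reaction, which is not one of them. A barrier counts from the separated molecules; all energies are electronic, at ωB97M-V/def2-TZVP//B3LYP-D3(BJ)/def2-SVP in the gas phase. Eight of ten barriers of the card lie between 15.9 kcal/mol and 20.4 kcal/mol; the median, 17.9 kcal/mol, is the estimate for this reaction. How far such an estimate carries, the members show: left out in turn and given the median of the others, they are missed by 1.3 kcal/mol on the mean; for 75% of them the estimate lies within two kcal/mol. Computed for this reaction itself, the barrier is 20.2 kcal/mol. Against the card's middle eight tenths this barrier lies inside the span. At 2.3 kcal/mol too low, the estimate's miss is larger than the card's mean error of 1.3 kcal/mol. At the saddle point, for C9-C8 eight of ten of the card's reactions have 2.06 Å to 2.24 Å; their median, the estimate, is 2.10 Å, and the calculation gives 2.08 Å, 0.02 Å from it; for O4-C3 eight of ten of the card's reactions have 2.13 Å to 2.42 Å; their median, the estimate, is 2.36 Å, and the calculation gives 2.46 Å, 0.10 Å from it. O4-C3 is the longer of the two forming bonds in the card's estimate and in the calculation alike. The saddle point is early, judged by how far the bond changes have come.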